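I start with the drawing. The azide is `C[Si](C)(C)C[N:7]=[N+:6]=[N-:5]`. N7 carries the trimethylsilylmethyl group. N6 stands in the middle of the chain. N5 is the bare end. The alkyne is `C[C:8]#[CH:9]`. C8 carries a methyl group. C9 carries a hydrogen. Each molecule therefore brings one substituted reacting atom and one unsubstituted reacting atom.

Two ends meet two ends. I can pair them in two ways. One pairing is `C[Si](C)(C)C[N:7]=[N+:6]=[N-:5].C[C:8]#[CH:9]>>C[Si](C)(C)C[n:7]1[n:6][n:5][c:8](C)[cH:9]1`. N7-C9 and N5-C8 form here. I call this the substituted carbon at terminal nitrogen path. The other pairing is `C[Si](C)(C)C[N:7]=[N+:6]=[N-:5].C[C:8]#[CH:9]>>C[Si](C)(C)C[n:7]1[n:6][n:5][cH:9][c:8]1C`. N7-C8 and N5-C9 form here. I call this the substituted carbon at substituted nitrogen path. Both pairings form two new bonds. In both drawn products, three nitrogens and two carbons make up a five-membered ring.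

I check where the groups end up. In `C[c:8]1[cH:9][n:7](C[Si](C)(C)C)[n:6][n:5]1`, C9 stands between N7 and C8. The two groups sit apart on the ring. In `C[c:8]1[cH:9][n:5][n:6][n:7]1C[Si](C)(C)C`, C8 stands directly beside N7. The methyl group and the trimethylsilylmethyl group are neighbours there.

What would tell the two paths apart? The forecaster reasoned that two effects would matter. The forecaster reasoned that N7-C8 would put the group on N7 directly against the methyl group on C8. The forecaster thought that C9 would avoid that repulsive contact with its single hydrogen. The forecaster argued that the methyl group would raise electron density at C9 and leave C8 the better acceptor. The forecaster mistook N5 for the more nucleophilic end, which in an azide is the substituted nitrogen, here N7, and so judged that N5 would pair with C8. On that premise, the forecaster thought that both effects would point the same way. The forecaster expected that the substituted carbon at terminal nitrogen path would have the lower barrier.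

Now the energies. Unless something else is named, barriers are counted from the separated molecules and given in electronic energy, in the gas phase, at ωB97M-V/def2-TZVP//B3LYP-D3(BJ)/def2-SVP. The blind forecast that the substituted carbon at terminal nitrogen path would have the lower barrier does not hold: the barrier in electronic energy above the separated molecules at ωB97M-V/def2-TZVP//B3LYP-D3(BJ)/def2-SVP in the gas phase on the substituted carbon at terminal nitrogen path, 19.7 kcal/mol, and that on the substituted carbon at substituted nitrogen path, 20.0 kcal/mol, are about the same.

I write the gap down as a number: the barrier in electronic energy above the separated molecules at ωB97M-V/def2-TZVP//B3LYP-D3(BJ)/def2-SVP in the gas phase of the substituted carbon at substituted nitrogen path and that of the substituted carbon at terminal nitrogen path lie 0.3 kcal/mol apart, which counts as about the same. The substituted carbon at terminal nitrogen path and the substituted carbon at substituted nitrogen path lie too close to name a winner.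

Next I follow each path to its saddle point. I need a yardstick for that: the charges are IAO charges and the bond orders are of Wiberg's kind, in the IAO basis, at B3LYP-D3(BJ)/def2-SVP.

I take the substituted carbon at terminal nitrogen path. N7-C9 has made 22% of its change in bond order at the transition state of the substituted carbon at terminal nitrogen path, and N5-C8 has made 21% of its change in bond order. At the transition state of the substituted carbon at terminal nitrogen path, N7-C9 and N5-C8 are about equally far along.

I turn to the substituted carbon at substituted nitrogen path. N7-C8 has made 20% of its change in bond order at the transition state of the substituted carbon at substituted nitrogen path, and N5-C9 has made 23% of its change in bond order. At the transition state of the substituted carbon at substituted nitrogen path, N5-C9 and N7-C8 are about equally far along.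

Where do the two saddle points stand along their paths? The transition state is early in both paths.

Now the charges, starting with the azide ends. The two paths are about the same in the charge on N7 and the charge on N5, all at the transition state.

I move on to the two alkyne carbons. On the substituted carbon at terminal nitrogen path I find -0.21 e on C9 at the transition state of the substituted carbon at terminal nitrogen path and -0.03 e on C8. On the substituted carbon at substituted nitrogen path I find -0.24 e on C9 at the transition state of the substituted carbon at substituted nitrogen path and 0.00 e on C8.

One more pair of barriers comes from the level of the geometry. The barrier in electronic energy above the separated molecules at B3LYP-D3(BJ)/def2-SVP in the gas phase on the substituted carbon at terminal nitrogen path, 14.4 kcal/mol, and that on the substituted carbon at substituted nitrogen path, 14.0 kcal/mol, are about the same.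

Last, the two products. The reaction energy in electronic energy between the separate, relaxed molecules of the two sides at ωB97M-V/def2-TZVP//B3LYP-D3(BJ)/def2-SVP in the gas phase on the substituted carbon at terminal nitrogen path, -76.6 kcal/mol, and that on the substituted carbon at substituted nitrogen path, -76.2 kcal/mol, are about the same.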